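`C[C:4]1=[CH:8]C[CH:3]=[CH:1]1.N#C[CH:6]=[CH2:7]`

I start with the ring of six reacting atoms at the saddle point: C8, C4, C1, C3, C7, C6. Four of them belong to the diene `CC1=CCC=C1`. Two belong to the alkene `C=CC#N`.

I read the labels off `C[C:4]1=[CH:8]C[CH:3]=[CH:1]1.N#C[CH:6]=[CH2:7]>>C[C:4]1=[CH:1][C@H:3]2C[C@@H:8]1[C@@H:6](C#N)[CH2:7]2`. C4 bears the methyl group. C6 bears the cyano group. C7 is the methylene end of the alkene. C8 and C3 are the two ends of the diene, and a methylene carbon links them in the five-membered ring as drawn.

Now the bonds. C8-C6 forms. C3-C7 forms. That makes two new bonds. C8-C4 drops to a single bond. C1-C3 drops to a single bond. C6-C7 drops to a single bond. C4-C1 rises to a double bond. The product is `C[C:4]1=[CH:1][C@@H:3]2[CH2:7][C@H:6](C#N)[C@H:8]1C2`, a bicycle with the methylene bridge between C3 and C8. The approach is endo. The cyano carbon C6 ends up beside C8, the neighbour of the methyl-bearing C4.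

The step is clear to me. I need energies now, and a convention for them. I fix it once: what follows is electronic energy at B3LYP-D3(BJ)/def2-SVP in the gas phase wherever nothing else is named, with each barrier counted from the separated molecules. The saddle point and the minima on both sides were optimised there. Every other level is a single point on those structures.

What does going to each other level do to the barrier? How high is the barrier at each one? I leave both open and take the levels by name, one after another.

I begin with the same level without its dispersion term: set against B3LYP-D3(BJ)/def2-SVP, B3LYP/def2-SVP//B3LYP-D3(BJ)/def2-SVP raises the barrier, counted from the separated molecules, by 9.3 kcal/mol, both in electronic energy in the gas phase.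

Next level, with its first basis set: set against B3LYP-D3(BJ)/def2-SVP, M06-2X/6-311+G(d,p)//B3LYP-D3(BJ)/def2-SVP raises the barrier, counted from the separated molecules, by 3.3 kcal/mol, both in electronic energy in the gas phase.

Then its second basis set: set against B3LYP-D3(BJ)/def2-SVP, M06-2X/def2-TZVP//B3LYP-D3(BJ)/def2-SVP raises the barrier, counted from the separated molecules, by 5.2 kcal/mol, both in electronic energy in the gas phase.

One remains: set against B3LYP-D3(BJ)/def2-SVP, ωB97X-D/6-311+G(d,p)//B3LYP-D3(BJ)/def2-SVP raises the barrier, counted from the separated molecules, by 5.6 kcal/mol, both in electronic energy in the gas phase.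

Those are the shifts. Now the barriers themselves, in the same order of levels. For this endo saddle point, keeping the structures of the saddle point and of the minima on both sides as B3LYP-D3(BJ)/def2-SVP gave them, the barrier in electronic energy above the separated molecules in the gas phase is 7.7 kcal/mol at B3LYP-D3(BJ)/def2-SVP, 17.0 kcal/mol at B3LYP/def2-SVP, 10.9 kcal/mol at M06-2X/6-311+G(d,p), 12.9 kcal/mol at M06-2X/def2-TZVP and 13.2 kcal/mol at ωB97X-D/6-311+G(d,p).

The reaction energies get a paragraph of their own. At the geometry's own level the calculation finds a reaction energy of -30.6 kcal/mol in electronic energy between the separate, relaxed molecules of the two sides at B3LYP-D3(BJ)/def2-SVP in the gas phase. Next I note a reaction energy of -22.2 kcal/mol in electronic energy between the separate, relaxed molecules of the two sides at B3LYP/def2-SVP//B3LYP-D3(BJ)/def2-SVP in the gas phase. Then comes a reaction energy of -32.8 kcal/mol in electronic energy between the separate, relaxed molecules of the two sides at M06-2X/6-311+G(d,p)//B3LYP-D3(BJ)/def2-SVP in the gas phase. After it stands a reaction energy of -30.5 kcal/mol in electronic energy between the separate, relaxed molecules of the two sides at M06-2X/def2-TZVP//B3LYP-D3(BJ)/def2-SVP in the gas phase. I close the row with a reaction energy of -33.4 kcal/mol in electronic energy between the separate, relaxed molecules of the two sides at ωB97X-D/6-311+G(d,p)//B3LYP-D3(BJ)/def2-SVP in the gas phase.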